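`n1c2CCCn2c(c1)-c1c(Cl)cnc(N(C(=O)[C@@H]2C[C@@H](CCC2)NC(C)=O)C[CH:3]=[CH2:8])[c:7]1`

Begin with the bonds in play, C3-C7 and C8-C3, and keep the drawing in front of you: `n1c2CCCn2c(c1)-c1c(Cl)cnc(N(C(=O)[C@@H]2C[C@@H](CCC2)NC(C)=O)C[CH:3]=[CH2:8])[c:7]1>>C1CC[C@@H](NC(C)=O)C[C@H]1C(N1C[C@H:3]([CH2:8])[c:7]2c(-c3cnc4n3CCC4)c(cnc12)Cl)=O`.

What has to form? C3-C7 forms. It joins C7, the carbon of the pyridine ring that carries the radical in the reactant, to C3, the inner alkene carbon of the allyl group. What has to break? The drawing shows no bond lost outright, and C8-C3 becomes a single bond.

Now look at the neighbours. C7 is bonded to the ring carbon bearing the amide nitrogen and to the ring carbon bearing the fused bicyclic group. C3 is attached to a methylene on that same amide nitrogen, and C8 is the terminal carbon of the alkene. In the product, C8 is a methylene radical outside the new ring, bonded to C3. The step is a closure of a five-membered ring by an aryl radical on an allyl group.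

That leaves you with some open questions. How far apart are C3 and C7 in the transition state? The forming bond shows C3-C7 at 2.30 Å in the transition state, set beside C3-C7 at 1.52 Å at the product end of the path. And what about C8-C3? Lay the three pictures side by side: C8-C3 measuring 1.32 Å at the reactant end of the path, C8-C3 measuring 1.35 Å at the saddle point and C8-C3 measuring 1.49 Å at the product end of the path.

Next come the energies. The source of the energies and structures is a neural network potential named OrbMol v2. Here, the scale is gas-phase electronic energy, from the starting minimum. How high is the climb? The step has a barrier that comes to 2.8 kcal/mol. And where does the step finish? The calculation puts it at a -34.5 kcal/mol reaction energy from the first minimum to the last. The barrier belongs to one starting conformer. The potential was fitted to ωB97M-V with def2-TZVPD.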